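Groups first, read off `FC(F)[C:3]#[N+:6][CH2-:2].C[N:7]=[CH2:9]>>C[N:7]1[CH2:2][N:6]=[C:3](C(F)F)[CH2:9]1`. On the ylide side, C3 carries the difluoromethyl group and is triply bonded to N6, which bears the formal positive charge. N6 also holds C2, an unsubstituted methylene end with the formal negative charge. On the imine side, C9 is an unsubstituted methylene end, double-bonded to N7, and N7 carries the methyl group. So each partner has one substituted reacting atom and one methylene end.

Comparing the two sides of the arrow, the new bonds are C3-C9 and C2-N7, C3-N6 drops to a double bond, and C9-N7 drops to a single bond. The product holds a five-membered ring, with the methyl group on one ring nitrogen and the difluoromethyl group on the ring carbon.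

As drawn, from left to right, this step is a 1,3-dipolar cycloaddition of a nitrile ylide to an imine.

The saddle point and the minima on both sides were optimised at B3LYP-D3(BJ)/def2-SVP in the gas phase. Every other level in these notes is a single point on those structures.

Open questions. How high is the saddle point? What reaction energy separates the two ends of the path? How far do those two numbers differ from one level to another?

Convention for everything below: unless something else is named, barriers are counted from the complex of the two partners and given in electronic energy, in the gas phase, at B3LYP-D3(BJ)/def2-SVP. Starting at the level of the optimisation, the calculation gives a barrier of 11.7 kcal/mol at B3LYP-D3(BJ)/def2-SVP in the gas phase, in electronic energy, above the complex of the two partners. For the whole step, it gives a -56.9 kcal/mol reaction energy at B3LYP-D3(BJ)/def2-SVP in the gas phase, in electronic energy, between the minima at the two ends of the path.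

Basis set next: B3LYP-D3(BJ)/def2-TZVP keeps the functional of the optimisation and changes the basis set. This single point yields a barrier of 10.3 kcal/mol at B3LYP-D3(BJ)/def2-TZVP//B3LYP-D3(BJ)/def2-SVP in the gas phase, in electronic energy, above the complex of the two partners. The whole step comes out as a -54.1 kcal/mol reaction energy at B3LYP-D3(BJ)/def2-TZVP//B3LYP-D3(BJ)/def2-SVP in the gas phase, in electronic energy, between the minima at the two ends of the path. From B3LYP-D3(BJ)/def2-SVP to B3LYP-D3(BJ)/def2-TZVP//B3LYP-D3(BJ)/def2-SVP the barrier, counted from the complex of the two partners, falls by 1.4 kcal/mol; both barriers are in electronic energy in the gas phase.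

Now a change of functional on the original basis set, PBE0-D3(BJ)/def2-SVP. Here the saddle point stands at a barrier of 10.4 kcal/mol at PBE0-D3(BJ)/def2-SVP//B3LYP-D3(BJ)/def2-SVP in the gas phase, in electronic energy, above the complex of the two partners. The whole step comes out as a -67.4 kcal/mol reaction energy at PBE0-D3(BJ)/def2-SVP//B3LYP-D3(BJ)/def2-SVP in the gas phase, in electronic energy, between the minima at the two ends of the path. From B3LYP-D3(BJ)/def2-SVP to PBE0-D3(BJ)/def2-SVP//B3LYP-D3(BJ)/def2-SVP the barrier, counted from the complex of the two partners, falls by 1.3 kcal/mol; both barriers are in electronic energy in the gas phase.

The last two levels change functional and basis set at once. Take M06-2X/6-31G(d) first. This single point yields a barrier of 11.0 kcal/mol at M06-2X/6-31G(d)//B3LYP-D3(BJ)/def2-SVP in the gas phase, in electronic energy, above the complex of the two partners. For the whole step, the entry is a -66.8 kcal/mol reaction energy at M06-2X/6-31G(d)//B3LYP-D3(BJ)/def2-SVP in the gas phase, in electronic energy, between the minima at the two ends of the path. From B3LYP-D3(BJ)/def2-SVP to M06-2X/6-31G(d)//B3LYP-D3(BJ)/def2-SVP the barrier, counted from the complex of the two partners, moves by 0.7 kcal/mol: the two values count as about the same; both barriers are in electronic energy in the gas phase.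

That leaves ωB97X-D/6-311+G(d,p). The saddle point here stands at a barrier of 11.4 kcal/mol at ωB97X-D/6-311+G(d,p)//B3LYP-D3(BJ)/def2-SVP in the gas phase, in electronic energy, above the complex of the two partners. For the whole step, the entry is a -64.9 kcal/mol reaction energy at ωB97X-D/6-311+G(d,p)//B3LYP-D3(BJ)/def2-SVP in the gas phase, in electronic energy, between the minima at the two ends of the path. From B3LYP-D3(BJ)/def2-SVP to ωB97X-D/6-311+G(d,p)//B3LYP-D3(BJ)/def2-SVP the barrier, counted from the complex of the two partners, moves by 0.3 kcal/mol: the two values count as about the same; both barriers are in electronic energy in the gas phase.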